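`[CH:6]#[N+:1][S-:7].c1coc([C:2]2=[CH:9]CCC2)n1`

Two new bonds have to be made in this reaction, C6-C2 and S7-C9, and no bond has to break. C2-C9 drops to a single bond in the product. C6-N1, drawn as a triple bond in the three-atom reactant `[CH:6]#[N+:1][S-:7]`, is drawn as a double bond there. That small molecule is the same in all six members: C6, N1 and S7 form a chain, and its two ends attach to the two carbons of a ring alkene. C6 goes to C2 and S7 goes to C9. A second ring then closes on the carbocycle, through C6, N1, S7, C9 and C2. For the oxazol-2-yl member the whole change reads `[CH:6]#[N+:1][S-:7].c1coc([C:2]2=[CH:9]CCC2)n1>>c1coc([C@@:2]23CCC[C@@H:9]2[S:7][N:1]=[CH:6]3)n1`.

The carbocycle as drawn has five ring atoms in every member, and it stays intact in the product. What differs is the group on C2. C9 carries a hydrogen throughout. The varied group therefore stands directly on a reacting atom, the one that receives C6, and one bond away from the carbon that receives S7.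

The six groups fall into two sets as drawn. The propyl member `CCCC1=CCCC1` and the isopropyl member `CC(C)C1=CCCC1` attach through a saturated carbon, an unbranched chain in the one and a branching point in the other. The other four attach through a carbon of a further ring. In the oxazol-2-yl member `C1=C(c2ncco2)CCC1`, that carbon lies between the ring nitrogen and the ring oxygen. The three pyridyl members differ only in where the ring nitrogen sits: next to the attachment carbon in the 2-pyridyl member `C1=C(c2ccccn2)CCC1`, one atom removed in the 3-pyridyl member `C1=C(c2cccnc2)CCC1`, and opposite it in the 4-pyridyl member `C1=C(c2ccncc2)CCC1`.

How high is the barrier to this ring closure in each member, and what else changes from member to member along with it?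

For the energies, the level is ωB97M-V/def2-TZVP//B3LYP-D3(BJ)/def2-SVP in the gas phase and the energies are given in electronic energy, unless something else is named; a barrier is counted from the separated molecules. Begin with the two saturated groups: the highest barriers in electronic energy above the separated molecules at ωB97M-V/def2-TZVP//B3LYP-D3(BJ)/def2-SVP in the gas phase in the series are about the same: 9.8 kcal/mol for the propyl member and 9.1 kcal/mol for the isopropyl member. Two of the pyridyl members can be set side by side: the barrier in electronic energy above the separated molecules at ωB97M-V/def2-TZVP//B3LYP-D3(BJ)/def2-SVP in the gas phase for the 4-pyridyl member, 6.9 kcal/mol, and that for the 2-pyridyl member, 6.2 kcal/mol, are about the same. The calculation assigns the remaining pyridyl member a barrier for the 3-pyridyl member of 7.4 kcal/mol in electronic energy above the separated molecules at ωB97M-V/def2-TZVP//B3LYP-D3(BJ)/def2-SVP in the gas phase. The oxazol-2-yl group comes with a barrier for the oxazol-2-yl member of 7.3 kcal/mol in electronic energy above the separated molecules at ωB97M-V/def2-TZVP//B3LYP-D3(BJ)/def2-SVP in the gas phase. Across the six groups there stands a range of 3.6 kcal/mol between the lowest and the highest value of the barrier in electronic energy above the separated molecules at ωB97M-V/def2-TZVP//B3LYP-D3(BJ)/def2-SVP in the gas phase in the series.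

Next, the bonds themselves, where by bond order is meant the Wiberg bond order in the IAO basis, by charge the IAO charge, at B3LYP-D3(BJ)/def2-SVP. The transition state is early in all six members. Which of the two new bonds has come further in each member? C6-C2 has made 28% of its change in bond order at the transition state of the propyl member, and S7-C9 has made 23% of its change in bond order. C6-C2 has made 29% of its change in bond order at the transition state of the isopropyl member, and S7-C9 has made 23% of its change in bond order. Among the four ring groups, at the transition state of the oxazol-2-yl member, S7-C9 and C6-C2 are about equally far along, and at the transition state of the 2-pyridyl member, C6-C2 and S7-C9 are about equally far along. C6-C2 and S7-C9 are about equally far along at the transition state of the 3-pyridyl member, and S7-C9 and C6-C2 are about equally far along at the transition state of the 4-pyridyl member.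

Now the whole step, from the two reactants to the bicyclic product. The saturated groups come with a reaction energy for the propyl member of -54.6 kcal/mol in electronic energy between the separate, relaxed molecules of the two sides at ωB97M-V/def2-TZVP//B3LYP-D3(BJ)/def2-SVP in the gas phase and, beside it, a reaction energy for the isopropyl member of -54.5 kcal/mol in electronic energy between the separate, relaxed molecules of the two sides at ωB97M-V/def2-TZVP//B3LYP-D3(BJ)/def2-SVP in the gas phase. The oxazol-2-yl ring brings a reaction energy for the oxazol-2-yl member of -50.9 kcal/mol in electronic energy between the separate, relaxed molecules of the two sides at ωB97M-V/def2-TZVP//B3LYP-D3(BJ)/def2-SVP in the gas phase. With the nitrogen next to the attachment carbon, the calculation has a reaction energy for the 2-pyridyl member of -52.8 kcal/mol in electronic energy between the separate, relaxed molecules of the two sides at ωB97M-V/def2-TZVP//B3LYP-D3(BJ)/def2-SVP in the gas phase. The two remaining groups stand at a reaction energy for the 3-pyridyl member of -51.8 kcal/mol in electronic energy between the separate, relaxed molecules of the two sides at ωB97M-V/def2-TZVP//B3LYP-D3(BJ)/def2-SVP in the gas phase and a reaction energy for the 4-pyridyl member of -51.6 kcal/mol in electronic energy between the separate, relaxed molecules of the two sides at ωB97M-V/def2-TZVP//B3LYP-D3(BJ)/def2-SVP in the gas phase. Does the reaction energy go along with the barrier here?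

Among the six members, in eight of the nine pairs that differ in both, the lower barrier in electronic energy above the separated molecules at ωB97M-V/def2-TZVP//B3LYP-D3(BJ)/def2-SVP in the gas phase goes with the higher reaction energy between the separate, relaxed molecules of the two sides, in the other one with the lower; in one further pair the barrier differs though the reaction energy does not.

Of the atoms in the new ring, S7 is the one that meets C9, the carbon that bears a hydrogen, and its charge at the transition state comes next. With the two saturated groups the calculation has a charge of -0.02 e on S7 at the transition state of the propyl member and a charge of -0.02 e on S7 at the transition state of the isopropyl member. Two further groups come with a charge of -0.01 e on S7 at the transition state of the 2-pyridyl member and a charge of 0.00 e on S7 at the transition state of the 3-pyridyl member. The last two groups bring a charge of 0.01 e on S7 at the transition state of the 4-pyridyl member and a charge of 0.02 e on S7 at the transition state of the oxazol-2-yl member. Does the charge on S7 go along with the barrier here?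

Among the six members, in four of the five pairs that differ in both, the lower barrier in electronic energy above the separated molecules at ωB97M-V/def2-TZVP//B3LYP-D3(BJ)/def2-SVP in the gas phase goes with the more positive charge on S7 at the transition state, in the other one with the more negative; in five further pairs the barrier differs though that charge does not.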